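Question: along the step `CC(=O)[CH2:8][C@H:5](c1ccccc1)[O:1][CH:7]=[O:4]>>CC(=O)/[CH:8]=[CH:5]/c1ccccc1.[O:1]=[CH:7][OH:4]`, which bonds change, where does the transition state lie and how high is the barrier?

The answer starts at C5 and its neighbour C8. C5 carries the phenyl ring, one hydrogen and O1, the ester oxygen of a formate group. C8 is a methylene carbon bonded to C5 and to the carbonyl carbon of the acetyl group, and H8 is one of its two hydrogens. O1 is joined to C7, and C7 bears a double bond to O4.

The step drawn here, read from left to right, is an ester pyrolysis (syn elimination of an acid from a carboxylic or carbonic ester).

Reading the two sides of the drawing against each other, H8-O4 forms, H8-C8 breaks and C5-O1 breaks. C8-C5 rises to a double bond, O1-C7 rises to a double bond and C7-O4 drops to a single bond. The acid that leaves the ester holds O1, C7, O4 and H8, so H8 has to reach O4, the carbonyl oxygen of the formate group, and O1 ends up as the new carbonyl oxygen. The phenyl ring and the acetyl group stay on C5 and C8 in the product, and neither carries a drawn change. At the transition state H8, C8, C5, O1, C7 and O4 form a ring of six atoms.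

For what comes next, the level is B3LYP-D3(BJ)/def2-SVP in the gas phase and the energies are given in electronic energy, unless something else is named; a barrier is counted from the minimum at the reactant end of the path. Bond orders are Wiberg bond orders in the IAO basis.

How do H8-O4, H8-C8 and C5-O1 stand on the way up to the transition state? 51% into the stretch of the path in which the bonds change, the electronic energy at B3LYP-D3(BJ)/def2-SVP in the gas phase stands at 29.8 kcal/mol above the minimum at the reactant end of the path; H8-O4 is 1.53 Å long (bond order 0.16), H8-C8 is 1.14 Å long (0.69), C5-O1 is 1.93 Å long (0.54).

Where on the path does the transition state lie? The transition state lies at 65% of the stretch of the path in which the bonds change.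

How high does it stand? The step has a barrier of 33.6 kcal/mol in electronic energy above the minimum at the reactant end of the path at B3LYP-D3(BJ)/def2-SVP in the gas phase. Beside it comes a barrier of 39.3 kcal/mol in electronic energy above the minimum at the reactant end of the path at ωB97M-V/def2-TZVP//B3LYP-D3(BJ)/def2-SVP in the gas phase.

How far have the bond changes come there? Judged by how far the bond changes have come at the transition state, 54% on average (under 40% early, over 60% late), the transition state is central; the per cent of the stretch says where it lies on the way, which is another measure. The path runs in one stage.

And what do H8-O4, H8-C8 and C5-O1 show on the way down from the transition state? 94% into the stretch of the path in which the bonds change, the electronic energy at B3LYP-D3(BJ)/def2-SVP in the gas phase stands at 20.5 kcal/mol above the minimum at the reactant end of the path; H8-O4 is 0.99 Å long (bond order 0.73), H8-C8 is 1.74 Å long (0.10), C5-O1 is 2.16 Å long (0.11).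

At 94% of that stretch the path is not yet at its end: the energy there lies 26.6 kcal/mol above the minimum at the product end of the path. For the step as drawn there is a -6.1 kcal/mol reaction energy in electronic energy between the minima at the two ends of the path at B3LYP-D3(BJ)/def2-SVP in the gas phase.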